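The forecaster thought at once of a four-centre loss of methane from `O[C@@H]1C=C[CH2:9][C@@H:1]1[CH3:5]`. Read off the drawing, C5-C1 breaks, C9-H9 breaks and C5-H9 forms, giving `[CH4:5]` and `OC1C=C[CH:9]=[CH:1]1`. The four reacting atoms C5, C1, C9 and H9 make up a ring at the transition state.

How high should the climb be? The forecaster reasoned that nothing in the molecule helps the hydrogen across. It argued that a strong carbon-carbon bond would have to be given up, and that the new double bond would pay back only towards the end. The forecaster expected some relief from the neighbouring ring double bond, which would leave the product as a conjugated diene. It also judged the methyl group to be the best leaving fragment among alkyl groups, which is mistaken as a general rule: as a radical or a cation, methyl is the poorest. The forecaster therefore expected a barrier a little under that of an open-chain methane elimination.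

What should the saddle point look like? The forecaster pictured the carbon-carbon bond as stretched beyond bonding distance, yet it expected the methyl carbon to remain within reach of C1. The hydrogen was expected to lie about midway between its two carbons. The forecaster reasoned that both changes would be about equally advanced, so it guessed a central transition state.

Now the geometry. The calculation starts from a C5-C1 distance of 1.53 Å at the reactant end of the path and a C9-H9 distance of 1.10 Å. At the saddle point it gives 1.62 Å for C5-H9 and 1.41 Å for C9-H9 and 2.12 Å for C5-C1 at the transition state. The mode that carries the molecule over the top has a single imaginary frequency of 1832i cm-1, and within it C5-H9 makes up 54% of the stretching of the three forming and breaking bonds in the imaginary mode, while C9-H9 makes up 45% of the stretching of the three forming and breaking bonds in the imaginary mode.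

How far has each bond come? Here by bond order is meant the Wiberg bond order in the IAO basis, by charge the IAO charge, at B3LYP-D3(BJ)/def2-SVP. By the calculation, C5-C1 has covered 61% of the way to its product bond order at the transition state, and C5-H9 has covered 14% of the way to its product bond order. For the hydrogen's old bond, C9-H9 has covered 71% of the way to its product bond order. The changes are thus less evenly advanced than the forecaster guessed, with C5-H9 lagging behind both breaking bonds. As for the sequence, along the path C5-C1 changes before C5-H9, and along the path the bonds change in one stage.

Where does the charge go? On the methyl carbon the calculation gives a charge of -0.38 e on C5 at the reactant end of the path and then a charge of -0.57 e on C5 at the transition state. The hydrogen in flight carries a charge of 0.32 e on H9.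

Now the energy. A word on convention: what follows is electronic energy at ωB97M-V/def2-TZVP on geometries from B3LYP-D3(BJ)/def2-SVP in the gas phase wherever nothing else is named, with each barrier counted from the minimum at the reactant end of the path. The calculation gives a barrier of 112.3 kcal/mol in electronic energy above the minimum at the reactant end of the path at ωB97M-V/def2-TZVP//B3LYP-D3(BJ)/def2-SVP in the gas phase. For the step as a whole it gives a reaction energy of 20.6 kcal/mol in electronic energy between the minima at the two ends of the path at ωB97M-V/def2-TZVP//B3LYP-D3(BJ)/def2-SVP in the gas phase.

The verdicts remain. On the barrier: the blind forecast of 82.0 kcal/mol for the barrier in electronic energy above the minimum at the reactant end of the path at ωB97M-V/def2-TZVP//B3LYP-D3(BJ)/def2-SVP in the gas phase came out 30.3 kcal/mol too low. On the breaking carbon-carbon bond: the blind forecast of 2.25 Å for C5-C1 at the transition state came out 0.13 Å too long, which counts as a hit. On the new bond to hydrogen: the forecast of 1.45 Å for C5-H9 came out 0.17 Å too short. On the place of the saddle point: the blind forecast that the transition state would be central holds: the saddle point is central.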